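`C[C:5]([CH3:4])=[C:2](C1CC1)[CH:8]=[O:9]`

H4-O9 to make and H4-C4 to break: those are the two bonds that change as drawn in `C[C:5]([CH3:4])=[C:2](C1CC1)[CH:8]=[O:9]>>C[C:5](=[CH2:4])/[C:2](C1CC1)=[CH:8]\[OH:9]`. As drawn, from left to right, this step is a [1,5] sigmatropic shift of hydrogen from a methyl group, cis to the carbonyl group, to the oxygen of an enone or enal, giving a dienol. What do you start from? An enal with a double bond between C5 and C2. C5 bears two methyl groups, and C4 is the carbon of the one that gives up H4. C2 bears a cyclopropyl ring and the formyl carbon C8, which is double-bonded to O9. Where does H4 end up? On O9, as the hydroxyl hydrogen of the dienol. And what is new around it? C4-C5 rises to a double bond, leaving C4 a methylene end; C2-C8 rises to a double bond; C5-C2 drops to a single bond, and C8-O9 drops to a single bond. Geometries from B3LYP-D3(BJ)/def2-SVP; on them electronic energies in the gas phase, barriers from the reactant at its lowest located minimum. 27.0 kcal/mol at B3LYP-D3(BJ)/def2-SVP, 30.3 kcal/mol at ωB97M-V/def2-TZVP: this step's barrier moves by +3.3 kcal/mol between the two. Among the 225 steps of its class computed alike the median move is +2.9 kcal/mol; between +2.1 kcal/mol and +3.7 kcal/mol lie eight of ten: this step lies inside that span. Take what B3LYP-D3(BJ)/def2-SVP gives for the barrier of a next step computed alike, add the class's median, and the result estimates the ωB97M-V/def2-TZVP barrier within an allowance of 0.8 kcal/mol: eight of ten or more of the steps counted came within the allowance. Before anything is added, this step's two barriers stand 3.3 kcal/mol apart; the median puts the sum at 29.9 kcal/mol, a distance of 0.4 kcal/mol: within the allowance. This step is one of the 225 steps counted.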